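What do the drawn structures alone say? The reactant is `C=CCN(C)C(=C)COC`, with labels `COC[C:4]([N:6](C)[CH2:5][CH:3]=[CH2:1])=[CH2:9]`. N6 carries a methyl group, the allyl chain that begins at C5, and the carbon C4. C4 bears a methoxymethyl group and a double bond to the methylene end C9. The allyl chain runs from C5 through C3 to the methylene end C1. The product is `COC/[C:4](=[N:6]\C)[CH2:9][CH2:1][CH:3]=[CH2:5]`. C9-C1 forms and N6-C5 breaks. C4-N6 rises to a double bond, and C9-C4 drops to a single bond. C5-C3 rises to a double bond, and C3-C1 drops to a single bond. The reacting atoms C9, C4, N6, C5, C3 and C1 make a ring of six atoms at the transition state, in the boat shape.

What would somebody say who had only these drawings? The forecaster reasoned that the lone pair on N6 should make C9 nucleophilic toward C1. It thought the methoxymethyl group on C4 would alter this only slightly. The forecaster argued that the bond from nitrogen to the allyl carbon should be the weaker kind to cut, and it expected the breaking bond to be stretched while the forming bond was still long. From this it guessed that N6-C5 would change before C9-C1. Both changes were expected within a single event, in one stage, with the transition state in the middle of the path. For the barrier the forecaster assumed a chair-type value and expected the boat to cost a penalty on top of it.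

Two conventions have to be known before any number can be read. On the energies, energies are given in electronic energy at B3LYP-D3(BJ)/def2-SVP in the gas phase, unless something else is named, and a barrier is counted from the minimum at the reactant end of the path. On the bonds, by bond order is meant the Wiberg bond order in the IAO basis.

Where do the two ends C9 and C1 stand at the start of the stretch, and what has been paid there? In the calculation, 4% into the stretch of the path in which the bonds change, the electronic energy at B3LYP-D3(BJ)/def2-SVP in the gas phase stands at 17.4 kcal/mol above the minimum at the reactant end of the path; C9-C1 is 2.61 Å long (bond order 0.06), N6-C5 is 1.51 Å long (0.93).

How high is the top? The path passes over a 38.1 kcal/mol barrier in electronic energy above the minimum at the reactant end of the path at B3LYP-D3(BJ)/def2-SVP in the gas phase. A single-point energy on the same geometry yields a 43.0 kcal/mol barrier in electronic energy above the minimum at the reactant end of the path at ωB97M-V/def2-TZVP//B3LYP-D3(BJ)/def2-SVP in the gas phase. Set against the height of the path itself, the blind forecast of 31.0 kcal/mol for the barrier in electronic energy above the minimum at the reactant end of the path at B3LYP-D3(BJ)/def2-SVP in the gas phase was 7.1 kcal/mol too low.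

Where along the stretch does that top lie? By the computed bond changes, the blind forecast that the transition state would be central holds: judged by how far the bond changes have come, the transition state is central.

Which of the two sigma bonds moves ahead of the other? The forecast that N6-C5 would change before C9-C1 along the path stays open: the calculation does not settle it.

Is there any pause between the changes? As to the course of the path, the forecast that the path would run in one stage holds: along the path the bonds change in one stage.

What remains to look at is the product end, where the allyl carbon C5 has left nitrogen and the new carbon-carbon link is in place. There, 97% into the stretch of the path in which the bonds change, the electronic energy at B3LYP-D3(BJ)/def2-SVP in the gas phase stands at 13.8 kcal/mol above the minimum at the reactant end of the path; C9-C1 is 1.61 Å long (bond order 0.94), N6-C5 is 2.42 Å long (0.06).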